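Which groups sit on or next to the reacting atoms? The drawn reaction holds the answer: `C[C:8]1=[CH:9][CH2:1][C:11](c2ccc(C#N)cc2)=[CH:4][CH2:10]1>>C[c:8]1[cH:9][cH:1][c:11](-c2ccc(C#N)cc2)[cH:4][cH:10]1.[H][H]`. The step drawn here, read from left to right, is a loss of dihydrogen from a cyclohexa-1,4-diene to an arene.

What is the reactant made of? It is a six-membered carbon ring with two ring double bonds, C9-C8 and C4-C11. The two remaining ring atoms, C1 and C10, are methylene carbons. They stand opposite each other across the ring, and a double bond separates them on each side. Each of them carries two hydrogens, and one hydrogen on each is named here after its carbon: H1 on C1 and H10 on C10.

What stands around C1? This carbon bears only its two hydrogens. Its ring neighbours are C9, which bears one hydrogen, and C11, which bears a phenyl ring. That phenyl ring has a cyano group at its para position, opposite the point of attachment.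

What stands around C10? This carbon also bears only its two hydrogens. Its ring neighbours are C4, which bears one hydrogen, and C8, which bears a methyl group. Each methylene carbon therefore has one neighbour with a substituent and one neighbour with a plain hydrogen: C11 with the cyanophenyl group beside C1, and C8 with the methyl group beside C10.

Which bonds break, and which bond forms? Two bonds break, H1-C1 and C10-H10. One bond forms, H1-H10, and it joins the two named hydrogens into the second product, `[H][H]`. All three changes belong to the same step as drawn, and the two hydrogens come from opposite sides of the ring.

What becomes of the ring? C1 and C10 each keep one hydrogen. The ring bonds C1-C9, C1-C11, C8-C10 and C10-C4 gain double-bond character. C9-C8 and C4-C11, drawn as double bonds in the reactant, become bonds of the arene ring.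

What is the organic product? It is `C[c:8]1[cH:9][cH:1][c:11](-c2ccc(C#N)cc2)[cH:4][cH:10]1`, in which the methyl group stays on C8 and the cyanophenyl group stays on C11. These two carbons stand opposite each other in the new arene ring.

Counted from the minimum at the reactant end of the path, the energies are electronic, at B3LYP-D3(BJ)/def2-SVP in the gas phase; how far a bond has come is measured by the share made of its change in Wiberg bond order from end to end of the path. 46.4 kcal/mol is the barrier, -1.5 kcal/mol the reaction energy. The saddle point has H1-H10 at 1.03 Å (bond order 0.43), H1-C1 at 1.50 Å (bond order 0.46) and C10-H10 at 1.51 Å (bond order 0.45). On the mean the three forming and breaking bonds have come 48% of their way at the saddle point; the 45 steps of its class computed alike show a median of 47%, eight of ten between 46% and 48%: this step lies at the upper edge of that span, within a point of its end. Of these steps the half with a reaction energy of -3.4 kcal/mol or under has its saddle points at a median of 46%, the other half at 48%: in this class the bonds have come less far at the saddle points of the more downhill steps; this step is of the less downhill half. Beside two other classes computed alike, from the most downhill on, each with its median reaction energy and the median of how far the bonds have come at its saddle points: 166 steps of the kind an intramolecular Diels-Alder reaction: -36.3 kcal/mol, 35%; 165 steps of the kind a hetero-Diels-Alder reaction of a heterodiene with an alkene: -29.0 kcal/mol, 35%; this step's own class, 45 steps: -3.4 kcal/mol, 47%. Within one point of the median of this step's class: there lie eight of ten or more of its steps, and so much a next step of the class has to allow for; less far the more downhill that next step is.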